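`O=C(c1ccc([C:4]#[N+:1][S-:2])cc1)C(F)(F)F.C[CH:7]=[CH2:8]>>C[C@H:7]1[C:4](c2ccc(C(=O)C(F)(F)F)cc2)=[N:1][S:2][CH2:8]1`

`O=C(c1ccc([C:4]#[N+:1][S-:2])cc1)C(F)(F)F.CO[CH:7]=[CH2:8]>>CO[C@H:7]1[C:4](c2ccc(C(=O)C(F)(F)F)cc2)=[N:1][S:2][CH2:8]1`

One class holds both reactions shown: taken from left to right as drawn, either one is a 1,3-dipolar cycloaddition of a nitrile sulfide to an alkene.

Note to self: one thing differs between the two structures, the group on C7, a methyl group in the methyl member and a methoxy group in the methoxy member. Left-hand side, for both members: two molecules. One is the nitrile sulfide, a chain of C4, N1 and S2 with a triple bond C4-N1, a positive charge on N1 and a negative charge on S2; C4 carries a benzene ring, with a trifluoroacetyl group para to C4 on that ring. The other is the alkene, with its double bond C7-C8, a methylene end at C8, and one hydrogen plus the varied group on C7. Right-hand side: one molecule, a five-membered ring running C4, N1, S2, C8, C7 and back to C4. Two bonds form: C4-C7 and S2-C8. C7-C8 drops to a single bond. C4-N1 is drawn triple on the left and double on the right, and the charges on N1 and S2 are gone. The varied group sits directly on C7, an atom whose bonds change, on both sides: on an alkene carbon on the left, on a ring carbon bonded to C4 and C8 on the right. In the methyl member a carbon is what is attached to C7; in the methoxy member it is an oxygen, with the methyl carbon of that group beyond it.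

Either member's reaction energy is a difference between the separate, relaxed molecules of the two sides: right-hand side less left-hand side; lower means further towards the negative; at 1.0 kcal/mol or less apart, two reaction energies are too close to call; structures are not part of the comparison: reactants and products are those of B3LYP-D3(BJ)/def2-SVP, and so are the harmonic frequencies; neither the level nor the medium changes: each number is a reaction energy at B3LYP-D3(BJ)/def2-SVP in the gas phase; the zero-point-corrected energy of a molecule is its electronic energy together with what its harmonic vibrations hold at absolute zero.

Taken in electronic energy, the reaction energy is -45.3 kcal/mol in the methyl member's case and -41.1 kcal/mol in the methoxy member's, so that the methyl member lies 4.2 kcal/mol lower.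

The methyl member has a reaction energy of -41.1 kcal/mol in the zero-point-corrected energy, the methoxy member one of -37.7 kcal/mol; the two differ by 3.4 kcal/mol, with the methyl member the lower.

Subtracting the methyl member's reaction energy from the methoxy member's gives the energy of a formal exchange: the methoxy member's reaction forwards, the methyl member's backwards.

Between electronic energy and the zero-point-corrected energy the shifts in reaction energy are +4.2 kcal/mol for the methyl member, +3.4 kcal/mol for the methoxy member; the difference between the two changes by 0.8 kcal/mol, from +4.2 kcal/mol to +3.4 kcal/mol.

In this class, where 1,131 pairs of 621 reactions are counted, one reaction energy shifts by 3.9 kcal/mol and a pair's difference by 0.3 kcal/mol (median sizes); in eight pairs out of ten the difference changes by 0.7 kcal/mol at most; a lower member is named in electronic energy in 879 pairs; in the zero-point-corrected energy that member stays lower in 833, gives way in none, and the call is too close in 46; this pair is part of that count.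

On a further pair from this class, the difference in electronic energy is kept as the estimate in the zero-point-corrected energy, with 0.7 kcal/mol either way covering eight cases out of ten; in 833 of the 879 ranked pairs the lower member stays the same; single reaction energies are shifted at least twice as much, 3.9 kcal/mol against 0.3 kcal/mol in the median; agreement between the two settings is counted; the accuracy of the harmonic treatment is a separate matter.

This pair's own difference changes by 0.8 kcal/mol between the two settings, outside the rule's 0.7 kcal/mol; the methyl member stays the lower member, in electronic energy and in the zero-point-corrected energy.

How often such an estimate holds was counted on some computed cases of the class; for further cases it may hold less often.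

B3LYP-D3(BJ)/def2-SVP puts the electronic reaction energies too high: on the same geometries ωB97M-V/def2-TZVP gives -54.0 kcal/mol for the methyl member and -49.6 kcal/mol for the methoxy member.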